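In `C[c:5]1[n:2][n:7][cH:10][n:1][n:11]1.C1CC1[C:9]#[CH:6]>>C[C@@:5]12[N:2]=[N:7][C@@H:10]([N:1]=[N:11]1)[CH:6]=[C:9]2C1CC1`, a methyl group sits on C5 and a hydrogen on C10 of the azine ring, and a cyclopropyl group sits on C9 and a hydrogen on C6 of the alkyne.

As drawn, from left to right, this step is a Diels-Alder reaction of an azine with an alkyne.

The azine `C[c:5]1[n:2][n:7][cH:10][n:1][n:11]1` is a six-membered ring of four nitrogens and two carbons; two nitrogens separate C5 from C10 on either side, N2 and N7 on one, N11 and N1 on the other. The alkyne `[CH:6]#[C:9]C1CC1` is terminal at C6. Two bonds form, C5-C9 and C10-C6, joining the alkyne across the ring. C9-C6 drops to a double bond. C5-N2, C5-N11, N1-C10 and N7-C10 drop to single bonds, while N2-N7 and N11-N1 rise to double bonds. New in `C[C@:5]12[N:2]=[N:7][C@H:10]([CH:6]=[C:9]1C1CC1)[N:1]=[N:11]2` is a bicyclic skeleton with C5 and C10 as bridgeheads, linked by three bridges of two atoms each. C5 now bears the methyl group, N2, N11 and C9; C10 bears its hydrogen, N7, N1 and C6.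

Barriers from the separated molecules, in electronic energy, in the gas phase, on geometries optimised at B3LYP-D3(BJ)/def2-SVP.

13.6 kcal/mol at B3LYP-D3(BJ)/def2-SVP, 18.2 kcal/mol at ωB97M-V/def2-TZVP: this step's barrier moves by +4.6 kcal/mol between the two.

Computed alike, 182 steps of its class show a median move of +4.5 kcal/mol; between +3.6 kcal/mol and +5.9 kcal/mol fall eight of ten moves: this step lies inside that span.

Take the barrier at B3LYP-D3(BJ)/def2-SVP of a next step computed alike and add the median of its class; the barrier at ωB97M-V/def2-TZVP should lie within 1.4 kcal/mol of that: in the class itself that held for eight of ten or more of the steps.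

Taken as it is, this step's barrier at B3LYP-D3(BJ)/def2-SVP misses the one at ωB97M-V/def2-TZVP by 4.6 kcal/mol; adding the median gives 18.1 kcal/mol and leaves 0.1 kcal/mol: within the allowance.

This step is itself among the 182 steps counted.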